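Start with the groups around the reacting atoms. In `C[C:1](C)=[N+:4]=[N-:8]` the carbon C1 carries two methyl groups and is double-bonded to N4, and N4 is bonded in turn to the end nitrogen N8. N4 is drawn with a positive charge and N8 with a negative one. In `C[C:9]([N+](=O)[O-])=[CH2:7]` the alkene carbon C9 carries a methyl group and a nitro group, while its partner C7 is a plain methylene end with two hydrogens. Neither C1 nor C9 has a hydrogen on it. The whole step, as drawn, is `C[C:1](C)=[N+:4]=[N-:8].C[C:9]([N+](=O)[O-])=[CH2:7]>>C[C:1]1(C)[N:4]=[N:8][CH2:7][C@@:9]1(C)[N+](=O)[O-]`. As drawn, from left to right, this step is a 1,3-dipolar cycloaddition of a diazo compound to an alkene.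

Two bonds form. C1-C9 joins the diazo carbon to the substituted alkene carbon, and N8-C7 joins the end nitrogen to the methylene end. The carbon with two methyl groups is thus tied to the carbon with the methyl and nitro groups. C1-N4 drops to a single bond, and C9-C7 drops to a single bond. The link between N4 and N8 is drawn as a double bond on both sides of the arrow, and the charges on those two atoms are gone in the product. The nitro group stays on C9 with its own charges. No hydrogen moves, and the product holds every atom of both molecules.

New in the product is a ring of five atoms, running C1, N4, N8, C7, C9. C1 now bears two methyl groups, N4 and C9. C9 bears a methyl group, the nitro group, C1 and C7, and is drawn as a stereocentre. C7 is a methylene between N8 and C9.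

Gas phase, electronic energies, barriers from the separated molecules; the geometries come from B3LYP-D3(BJ)/def2-SVP. The barrier of this step: 12.3 kcal/mol at B3LYP/def2-SVP; 2.5 kcal/mol at B3LYP-D3(BJ)/def2-SVP; the move, -9.8 kcal/mol. In its class, 633 steps computed alike, the same change comes to -8.4 kcal/mol in the median and to between -10.2 kcal/mol and -6.8 kcal/mol in eight of ten: this step lies inside that span. Add the class's median to a barrier at B3LYP/def2-SVP: in eight of ten or more of these steps the sum lay within 1.8 kcal/mol of the barrier at B3LYP-D3(BJ)/def2-SVP; on a next step of the class allow for as much. Held against this step: the sum, 3.9 kcal/mol, lies 1.4 kcal/mol from the barrier at B3LYP-D3(BJ)/def2-SVP, 2.5 kcal/mol: inside the allowance.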